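What happens to the bonds in `[BH3-:5][NH3+:9].c1cncc([C:7](C2CC2)=[O:6])c1>>[BH2:5][NH2:9].c1cncc([C@H:7](C2CC2)[OH:6])c1`, and what barrier does this step have?

Two bonds have to be made, H9-O6 and H5-C7, and two have to be broken, H9-N9 and B5-H5. As drawn, from left to right, this step is a transfer of two hydrogens from an amine borane to a carbonyl group. In the amine borane `[BH3-:5][NH3+:9]`, boron B5 and nitrogen N9 are joined by a single bond. Each carries three hydrogens, and the drawing puts a formal minus charge on B5 and a formal plus charge on N9. H5 is one of the hydrogens on B5, and H9 is one of those on N9. The carbonyl partner `[O:6]=[C:7](c1cccnc1)C1CC1` is a ketone: C7 is double-bonded to O6 and carries a cyclopropyl ring and a pyridine ring, whose nitrogen lies two bonds from the ring carbon attached to C7. H5 passes from B5 to C7, and H9 passes from N9 to O6. C7-O6 drops to a single bond. The products are `[BH2:5][NH2:9]`, drawn with two hydrogens each on B5 and N9 and with no formal charges, and the alcohol `[OH:6][C@H:7](c1cccnc1)C1CC1`. In the alcohol, C7 bears the former H5, O6 and both rings, and it is a stereocentre drawn with one definite configuration.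

Barriers are heights above the separated molecules; every barrier here is an electronic energy at B3LYP-D3(BJ)/def2-SVP; the structures are the gas-phase ones throughout, and a solvent model is laid on them in single-point calculations. This step's barrier stands at 3.4 kcal/mol in the gas phase and at 8.5 kcal/mol in a conductor-like polarizable continuum model of toluene; that makes a shift of +5.1 kcal/mol. With 62 steps of this class counted, the median shift of the barrier is +5.3 kcal/mol; eight of ten lie between +4.6 kcal/mol and +5.9 kcal/mol; this step, itself counted, lies within that span. If a further step of this class is in question, add 5.3 kcal/mol to the value in the gas phase, and the result estimates that step's barrier in the conductor-like model of toluene; the margin on that is 0.7 kcal/mol, the farthest that the span runs from its median; no error of a continuum model is in that margin, only the spread of the shift. With this step's own numbers the rule reads 3.4 kcal/mol plus 5.3 kcal/mol, or 8.7 kcal/mol, beside 8.5 kcal/mol computed in the conductor-like model of toluene, and that leaves 0.2 kcal/mol, inside the margin; had nothing been added, 5.1 kcal/mol would lie between the two.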